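Take the drawing and look at what sits on each reacting atom: `[BH3-:4][NH3+:1].c1cc(C[CH:7]=[O:8])ccn1>>[BH2:4][NH2:1].c1cc(C[CH2:7][OH:8])ccn1`. The left-hand molecule, `[BH3-:4][NH3+:1]`, is an amine borane. Boron B4 is joined to nitrogen N1, and each of these two atoms carries three hydrogens and nothing else beyond their shared bond. As drawn, B4 has a formal minus charge and N1 a formal plus charge. Of the three hydrogens on B4, the one that moves is called H4; of the three on N1, the one that moves is called H1. The other molecule, `[O:8]=[CH:7]Cc1ccncc1`, is an aldehyde. Its carbonyl carbon C7 bears one hydrogen, a double bond to O8 and a methylene group, and O8 bears nothing else. That methylene group links C7 to a pyridine ring. The ring has six atoms, five carbons and one nitrogen, and the methylene group stands on the ring carbon opposite the ring nitrogen. One carbon therefore separates C7 from the ring.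

As drawn, from left to right, this step is a transfer of two hydrogens from an amine borane to a carbonyl group.

Now follow the named atoms through the drawing. Six of them take part: B4, N1, H4, H1, C7 and O8. H1 starts on N1 and ends on O8, so H1-N1 breaks and H1-O8 forms. H4 starts on B4 and ends on C7, so B4-H4 breaks and H4-C7 forms. That makes two bonds that form and two that break, all in the same step. C7-O8 drops to a single bond. The organic product is the alcohol `[OH:8][CH2:7]Cc1ccncc1`. In it, C7 bears two hydrogens, the oxygen O8 and the same methylene group, while O8 now carries the former H1. The methylene group and the pyridine ring stand in the product exactly as they stood in the aldehyde. The other product is `[BH2:4][NH2:1]`, where B4 and N1 each keep two hydrogens and the drawing shows neither atom with a formal charge.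

A bond's progress is the share made of its change in Wiberg bond order from end to end of the path; the energies, electronic, in the gas phase, at B3LYP-D3(BJ)/def2-SVP, count from the complex of the two partners. 8.6 kcal/mol up to the saddle point, -18.8 kcal/mol from end to end of the path. The saddle point has H1-O8 at 1.38 Å (bond order 0.28), H4-C7 at 1.38 Å (bond order 0.44), H1-N1 at 1.14 Å (bond order 0.61) and B4-H4 at 1.38 Å (bond order 0.50). The 97 steps of its class, computed alike, have a median of 38% for how far the four forming and breaking bonds have come at the saddle point, and eight of ten lie between 35% and 41%; here it is 38% on the mean: this step lies inside that span. Of these steps the half with a reaction energy of -15.3 kcal/mol or under has its saddle points at a median of 38%, the other half at 39%: within a point of each other: in this class the two halves do not part; this step is of the more downhill half. Taken class by class, 87 classes computed alike: the classes' saddle points lie at a median of 27% in the third with the most downhill median reaction energies (-107.9 kcal/mol to -31.5 kcal/mol), 39% in the middle third, 51% in the third at the uphill end (-9.5 kcal/mol to +39.7 kcal/mol); this step's class, at -15.3 kcal/mol, belongs to the middle third; for related steps textbooks know this direction, the more downhill the earlier the saddle point, as the Hammond postulate. A next step of this step's class has 3 points to allow for around the class's median: eight of ten or more of its steps keep within that.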